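On the reacting atoms of `[cH:10]1[cH:11][cH:1][n:7][n:4][cH:3]1.CC(=O)N(C)[CH:6]=[CH2:2]>>CC(=O)N(C)[C@H:6]1[C@H:3]2[CH:10]=[CH:11][C@H:1]([N:7]=[N:4]2)[CH2:2]1` sit hydrogens and one amide nitrogen. The step drawn here, read from left to right, is a Diels-Alder reaction of an azine with an alkene. The azine `[cH:10]1[cH:11][cH:1][n:7][n:4][cH:3]1` is pyridazine, a six-membered ring in which N4 and N7 are bonded to each other; C3 is bonded to N4, C1 to N7, and C10 and C11 link C3 to C1, each of these four carbons bearing one hydrogen. The alkene `[CH2:2]=[CH:6]N(C)C(C)=O` has a methylene end at C2 and, at C6, one hydrogen and the amide nitrogen, which also bears a methyl group and an acetyl group. The product `CC(=O)N(C)[C@@H:6]1[CH2:2][C@@H:1]2[CH:11]=[CH:10][C@H:3]1[N:4]=[N:7]2` is a bicycle: C1 and C3 are its bridgeheads, joined by three bridges of two atoms each, namely N7 and N4, C10 and C11, and C2 and C6. Two bonds are new on the product side: C1-C2 forms at the methylene end, and C3-C6 forms at the amide-bearing carbon. The alkene's C2-C6 drops to a single bond. In the former azine ring, C1-N7, N4-C3, C11-C1 and C10-C3 each drops to a single bond, while N7-N4 rises to a double bond and C10-C11 rises to a double bond. The energies are electronic, in the gas phase; each reaction energy is taken between the separate, relaxed molecules of the two sides; the geometries come from B3LYP-D3(BJ)/def2-SVP and stay the same at both levels. This step's reaction energy reads 7.4 kcal/mol at B3LYP/def2-SVP and -2.1 kcal/mol at B3LYP-D3(BJ)/def2-SVP: the reaction energy shifts by -9.5 kcal/mol; the reaction energy's sign turns between the two levels. Over 586 counted steps of this class, shifts run from -12.3 kcal/mol to -8.6 kcal/mol in eight cases of ten, with a median of -10.4 kcal/mol; this step, one of those counted, lies inside that span. Given a further step of the class, its reaction energy at B3LYP/def2-SVP less 10.4 kcal/mol stands for the one at B3LYP-D3(BJ)/def2-SVP, allowing 1.9 kcal/mol (how far that span reaches from its median); the margin tells how well the one level can stand in for the other in this class, not how accurate either is. On this step: 7.4 kcal/mol less 10.4 kcal/mol gives -3.0 kcal/mol; the calculation at B3LYP-D3(BJ)/def2-SVP has -2.1 kcal/mol; the difference, 0.9 kcal/mol, is inside the margin.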